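`[Pd+:2]<-1<-2(<-[P:4](CCC[P:1]2(C)C)(C)C)([c:5]2cc(cc([C@H]3C(NC([C@H]4N3CCC4)=O)=O)c2)Cl)<-[CH2:3]=[CH2:6]1`

Next to the metal sit an aryl ring, held through C5, and ethene, held side-on through C3 and C6, as drawn here: `[Pd+:2]<-1<-2(<-[P:4](CCC[P:1]2(C)C)(C)C)([c:5]2cc(cc([C@H]3C(NC([C@H]4N3CCC4)=O)=O)c2)Cl)<-[CH2:3]=[CH2:6]1>>[Pd+:2]<-1<-2<-3(<-[P:1](CCC[P:4]3(C)C)(C)C)[CH2:6][CH2:3][c:5]13[cH]2c(Cl)cc([C@H]1C(=O)NC(=O)[C@@H]2CCCN12)c3`. The ligands of Pd2 at the start include bis(dimethylphosphino)propane. Further round, the aryl ring carries a chlorine and an imide ring of six atoms fused to a pyrrolidine, both meta to C5. What happens here is the shift of an aryl carbon from cationic palladium to a bound alkene. The whole bears one positive charge overall, and no counterion was included. Behind both geometries and energies stands OrbMol v2, which is a neural network potential. In the drawing C5-C3 forms while Pd2-C3 breaks and Pd2-C5 loosens. The earlier and later steps of the cycle were not calculated. On Pd2, C5 lies opposite P1 at the start and C6 opposite P4 at the end; forms with the ligands rearranged were left out. The alkene starts in the plane of the other ligands, so no turn from an upright form is in the barrier. After the step Pd2 holds C6, C6 holds C3 and C3 holds C5, a chain that forms a ring through the metal. The ring that moved stays on Pd2 at the end, side-on through C5 and its neighbour.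

The forecaster saw the drawing, the kind of step, the method and a note on the starting form, but no number. With the alkene already beside the aryl carbon C5, the forecaster saw little reorganisation ahead of the saddle point, only the aryl group passing onto C3 while C6 tightened onto Pd2. It weighed the positive charge first, which made the metal electrophilic and held the alkene firmly, and that added somewhat to the cost of leaving the starting minimum. Against this it set the strong donor P1 across from C5, which weakened the metal-aryl bond, the pi cloud of the ring tilting in on C3, and the wide bite of the six-membered chelate pushing aryl and alkene together, and it counted the remote chloro and imide groups as mildly withdrawing but too far off to matter much. From that balance the forecaster judged the barrier middling. It then traded an alkene pi bond and a metal-aryl bond for a carbon-carbon sigma bond and a metal-alkyl bond, with C5 and its ortho carbon partly refilling the vacant site, and called the step clearly downhill. At the saddle point it put C5-C3 at the distance of a bond just forming, and it stretched Pd2-C5 only a little, as the ipso carbon stayed on the metal throughout.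

The calculated path reads like this. C5-C3 runs from 2.64 Å through 2.03 Å at the transition state to 1.52 Å. Before the step Pd2-C5 is 2.06 Å, at the transition state 2.15 Å. Pd2-C3 is 2.36 Å before the step, 2.32 Å in the transition structure and 2.71 Å after the step. C6-C3 runs from 1.36 Å through 1.42 Å at the transition state to 1.52 Å. At the saddle point Pd2-C6 is 2.11 Å, after the step 2.07 Å. Pd2-P1 comes to 2.29 Å at the saddle, against 2.37 Å before the step and 2.23 Å after the step. Pd2-P4 comes to 2.32 Å at the saddle point, against 2.29 Å before the step and 2.37 Å after the step. OrbMol v2 was fitted to ωB97M-V/def2-TZVPD; a small network trained at that level on similar steps corrected the electronic energies. The energies of the step follow. Gas-phase electronic energy is meant, counted from the starting minimum. The aryl shift has an 8.2 kcal/mol barrier. One starting conformer lies behind the barrier. The second minimum sits 17.4 kcal/mol below the first.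

Now the verdicts on the forecast. The guess of 15.0 kcal/mol for the barrier turned out 6.8 kcal/mol too high. The forecast of -12.0 kcal/mol for end minus start ended up 5.4 kcal/mol too high. On C5-C3 at the saddle the forecaster gave 2.02 Å, which is 0.01 Å too short. For Pd2-C5 at the saddle the guess was 2.12 Å, 0.03 Å too short.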